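In `C[C@H:1](C1CCC1)[OH:9].FC[CH:7]=[O:2]>>C[C:1](C1CCC1)=[O:9].FC[CH2:7][OH:2]`, the bonds to be made are H1-C7 and H9-O2, and the bonds to be broken are H1-C1 and O9-H9. As drawn, from left to right, this step is an uncatalysed transfer of two hydrogens from an alcohol to a carbonyl group.

The labels tell where each atom sits. C1 carries a methyl group, a cyclobutyl group, the hydroxyl oxygen O9 and H1. C7 is the carbonyl carbon of the aldehyde and is bonded to the fluoromethyl group. H1 passes from carbon to carbon, while H9 passes from oxygen to oxygen. C1-O9 rises to a double bond. C7-O2 drops to a single bond. The two sides of the step end as the ketone `CC(=O)C1CCC1` and the alcohol `OCCF`.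

The saddle point of this step and the minima on both sides were optimised at B3LYP-D3(BJ)/def2-SVP in gas phase. Every other level in this account is a single point on those geometries. Three questions are open. How high is the barrier at the level of the geometry? What barrier does each single point give for the same saddle point? How far does each of those barriers stand from the first one?

Unless the sentence names something else, read every energy as electronic energy at B3LYP-D3(BJ)/def2-SVP in the gas phase and every barrier as measured from the separated molecules. The optimised saddle point has a 13.5 kcal/mol barrier in electronic energy above the separated molecules at B3LYP-D3(BJ)/def2-SVP in the gas phase.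

Now the single points, taken one level name after another. The opening single point returns a 23.1 kcal/mol barrier in electronic energy above the separated molecules at B3LYP/6-31G(d)//B3LYP-D3(BJ)/def2-SVP in the gas phase. The second yields a 20.1 kcal/mol barrier in electronic energy above the separated molecules at M06-2X/6-31G(d)//B3LYP-D3(BJ)/def2-SVP in the gas phase. The third comes out with a 16.4 kcal/mol barrier in electronic energy above the separated molecules at PBE0-D3(BJ)/def2-TZVP//B3LYP-D3(BJ)/def2-SVP in the gas phase. The last two levels differ in basis set alone. Here the calculation arrives at a 21.7 kcal/mol barrier in electronic energy above the separated molecules at ωB97X-D/6-311+G(d,p)//B3LYP-D3(BJ)/def2-SVP in the gas phase and a 21.8 kcal/mol barrier in electronic energy above the separated molecules at ωB97X-D/def2-TZVP//B3LYP-D3(BJ)/def2-SVP in the gas phase.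

Where do the two sides of the step lie relative to each other? The level of the geometry assigns a reaction energy of -8.6 kcal/mol in electronic energy between the separate, relaxed molecules of the two sides at B3LYP-D3(BJ)/def2-SVP in the gas phase. In the same sequence as before, the single points open with a reaction energy of -9.8 kcal/mol in electronic energy between the separate, relaxed molecules of the two sides at B3LYP/6-31G(d)//B3LYP-D3(BJ)/def2-SVP in the gas phase and a reaction energy of -8.5 kcal/mol in electronic energy between the separate, relaxed molecules of the two sides at M06-2X/6-31G(d)//B3LYP-D3(BJ)/def2-SVP in the gas phase. The third of them has a reaction energy of -9.3 kcal/mol in electronic energy between the separate, relaxed molecules of the two sides at PBE0-D3(BJ)/def2-TZVP//B3LYP-D3(BJ)/def2-SVP in the gas phase. The pair that differs in basis set comes out with a reaction energy of -8.7 kcal/mol in electronic energy between the separate, relaxed molecules of the two sides at ωB97X-D/6-311+G(d,p)//B3LYP-D3(BJ)/def2-SVP in the gas phase and a reaction energy of -8.5 kcal/mol in electronic energy between the separate, relaxed molecules of the two sides at ωB97X-D/def2-TZVP//B3LYP-D3(BJ)/def2-SVP in the gas phase.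

That leaves the distance of each barrier from the one at the level of the geometry, and the sequence stays the same. For the opening single point, set against B3LYP-D3(BJ)/def2-SVP, B3LYP/6-31G(d)//B3LYP-D3(BJ)/def2-SVP raises the barrier, counted from the separated molecules, by 9.6 kcal/mol; both barriers are in electronic energy in the gas phase. For the second, set against B3LYP-D3(BJ)/def2-SVP, M06-2X/6-31G(d)//B3LYP-D3(BJ)/def2-SVP raises the barrier, counted from the separated molecules, by 6.6 kcal/mol; both barriers are in electronic energy in the gas phase. How far off is the third? Here, set against B3LYP-D3(BJ)/def2-SVP, PBE0-D3(BJ)/def2-TZVP//B3LYP-D3(BJ)/def2-SVP raises the barrier, counted from the separated molecules, by 2.9 kcal/mol; both barriers are in electronic energy in the gas phase. Two levels remain, and they are taken in the same sequence. With the opening one of the pair, set against B3LYP-D3(BJ)/def2-SVP, ωB97X-D/6-311+G(d,p)//B3LYP-D3(BJ)/def2-SVP raises the barrier, counted from the separated molecules, by 8.2 kcal/mol; both barriers are in electronic energy in the gas phase. With the other, set against B3LYP-D3(BJ)/def2-SVP, ωB97X-D/def2-TZVP//B3LYP-D3(BJ)/def2-SVP raises the barrier, counted from the separated molecules, by 8.3 kcal/mol; both barriers are in electronic energy in the gas phase.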